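Exam question: for the reaction `c1c(ccc2nc(C)c(c(-c3ccccc3)c12)C(/[CH:2]=[CH:9]/c1occc1)=O)Cl.[cH:6]1[cH:7]o[cH:3][cH:5]1>>[CH:5]1=[CH:6][C@H:7]2[C@@H:2]([C@@H:9](c3occc3)[C@@H:3]1O2)C(c1c(nc2ccc(cc2c1-c1ccccc1)Cl)C)=O`, how high does the barrier lie, and how long are the forming bonds C9-C3 and C2-C7 at the saddle point?

The forecaster thought that the furan would be a weak diene, because reaction should cost it the stabilisation of its ring. The forecaster was given the structures, the changing bonds, the method and the questions, and no number. It reasoned that the furan would use its carbons C3 and C7 and that the C2-C9 double bond would act as the dienophile. The forecaster judged the dienophile to be activated by only one ketone group. That activation should be weakened, because the quinoline ring would twist and compete with the carbonyl. The forecaster argued that the furyl group on C9 would conjugate with the double bond and donate electron density into the enone. It reasoned that this stabilisation would be lost at the saddle point. From these points the forecaster inferred a figure for the barrier.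

For the two lengths, the forecaster expected an asynchronous transition state. The ketone should make C9 the electrophilic end of the alkene and should put the largest orbital coefficient of the acceptor there. The furan should therefore attack first through C3, which would make C9-C3 the shorter forming bond. The furyl group was thought to counteract this somewhat by reducing the polarisation of the alkene. The forecaster reasoned that the bond to C2 would be the longer one, since C2 should keep enolate-like character with charge moving toward the carbonyl. From this the forecaster inferred a figure for each of the two lengths.

Now the calculation.

As drawn, the step is a Diels-Alder reaction.

In the drawn product C9-C3 and C2-C7 are new bonds, C2-C9 turns into a single bond, C3-C5 and C6-C7 drop to single bonds, and C5-C6 turns into a double bond.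

The coordinates and energies are those of a neural network potential, OrbMol v2. The potential imitates ωB97M-V with def2-TZVPD. A small network trained on like steps at the potential's target DFT level corrected both geometries and energies.

Gas-phase electronic energy is meant, measured from the complex of both partners.

How high is the climb? For this step it comes out as an activation barrier of 27.8 kcal/mol. Only one starting conformer and arrangement of the partners was followed.

The blind forecast of 28.0 kcal/mol for the barrier lies 0.2 kcal/mol over the calculated value.

Next comes a reaction energy of -2.7 kcal/mol between the minima at either end.

Turning to the bonds, GFN2-xTB yielded the Wiberg bond orders and the charges.

How far have the bonds changed at the saddle point? The forming bonds appear as C9-C3 with a bond order of 0.38 in the transition structure and C2-C7 with a bond order of 0.31. The alkene unit of the substrate shows C2-C9 with a bond order of 1.38. Within the furan ring come C3-C5 with a bond order of 1.29, C5-C6 with a bond order of 1.55 and C6-C7 with a bond order of 1.32.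

How long are the forming bonds? The product has C9-C3 at 1.57 Å at the path's end and a C2-C7 distance of 1.57 Å at the end of the path. For the bond to C3, the computed saddle point has C9-C3 measuring 2.06 Å in the transition state.

The forecast of 2.08 Å for C9-C3 is 0.02 Å longer than the calculated value.

The other forming bond shows C2-C7 measuring 2.19 Å at the saddle point.

The forecast of 2.36 Å for C2-C7 is 0.17 Å longer than the calculated value.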